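In `CC(=O)[C:3]1=[CH:8]C(=O)C=CC1=O`, a six-membered ring with two ring carbonyl groups, C3 carries an acetyl group and stands next to one ring carbonyl, while C8 carries a hydrogen and stands next to the other. Its partner, `[CH:9]#[N+:4][O-:2]`, has C9 and O2 at the two ends of the chain C9, N4, O2. The step as drawn is `[CH:9]#[N+:4][O-:2].CC(=O)[C:3]1=[CH:8]C(=O)C=CC1=O>>CC(=O)[C@@:3]12C(=O)C=CC(=O)[C@@H:8]1[CH:9]=[N:4][O:2]2`. The step drawn here, read from left to right, is a 1,3-dipolar cycloaddition of a nitrile oxide to an alkene. Two bonds form, C9-C8 and O2-C3, while C8-C3 drops to a single bond and C9-N4 drops from a triple to a double bond. The product carries a new ring of five atoms, C3, C8, C9, N4 and O2.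

The forecaster reasoned that the acetyl group and the ring carbonyls left the C8-C3 double bond strongly electron-poor. It judged the nitrile oxide an electron-rich, small dipole and expected a small frontier orbital gap. Distortion of the linear dipole should be the main cost, and a mild repulsion between the acetyl oxygen and O2 should partly offset the activation. The forecaster reasoned that two sigma bonds replacing two pi bonds should make the reaction very favourable. It expected lost conjugation of the ring double bond and a cis-fused bicycle with a quaternary carbon to work against this, leaving a strongly favourable but attenuated value.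

The level is ωB97M-V/def2-TZVP//B3LYP-D3(BJ)/def2-SVP in the gas phase, the energies are given in electronic energy and a barrier is counted from the separated molecules, unless something else is named. The calculation gives a 6.9 kcal/mol barrier at ωB97M-V/def2-TZVP//B3LYP-D3(BJ)/def2-SVP in the gas phase, in electronic energy, above the separated molecules. The blind forecast of 10.0 kcal/mol for the barrier in electronic energy above the separated molecules at ωB97M-V/def2-TZVP//B3LYP-D3(BJ)/def2-SVP in the gas phase came out 3.1 kcal/mol too high.

Zero-point energy is the vibrational energy that a molecule keeps even in its lowest vibrational state. Counted with that term, the step has an 8.3 kcal/mol barrier at ωB97M-V/def2-TZVP//B3LYP-D3(BJ)/def2-SVP in the gas phase, in electronic energy with zero-point energy, above the separated molecules. The barrier, counted from the separated molecules, rises by 1.4 kcal/mol when electronic energy with zero-point energy takes the place of electronic energy at B3LYP-D3(BJ)/def2-SVP in the gas phase. Next comes a 7.3 kcal/mol barrier at ωB97M-V/def2-TZVP//B3LYP-D3(BJ)/def2-SVP in the gas phase, in enthalpy, above the separated molecules. The barrier, counted from the separated molecules, moves by 0.4 kcal/mol when enthalpy takes the place of electronic energy at B3LYP-D3(BJ)/def2-SVP in the gas phase: the two values count as about the same. Free energy is the following kind, and the step then has a 20.0 kcal/mol barrier at ωB97M-V/def2-TZVP//B3LYP-D3(BJ)/def2-SVP in the gas phase, in free energy (harmonic, 1 atm), above the separated molecules. The barrier, counted from the separated molecules, rises by 13.1 kcal/mol when free energy (harmonic, 1 atm) takes the place of electronic energy at B3LYP-D3(BJ)/def2-SVP in the gas phase. The treatment of low modes comes next, with a 20.0 kcal/mol barrier at ωB97M-V/def2-TZVP//B3LYP-D3(BJ)/def2-SVP in the gas phase, in free energy (low modes after Grimme, 1 atm), above the separated molecules. A change of standard state brings an 18.1 kcal/mol barrier at ωB97M-V/def2-TZVP//B3LYP-D3(BJ)/def2-SVP in the gas phase, in free energy (harmonic, 1 M), above the separated molecules and, with the low modes treated, an 18.1 kcal/mol barrier at ωB97M-V/def2-TZVP//B3LYP-D3(BJ)/def2-SVP in the gas phase, in free energy (low modes after Grimme, 1 M), above the separated molecules. The barrier, counted from the separated molecules, rises by 11.2 kcal/mol when free energy (harmonic, 1 M) takes the place of electronic energy at B3LYP-D3(BJ)/def2-SVP in the gas phase.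

The level of theory is the remaining variable, on the same geometries. With the saddle point and the minima on both sides kept as optimised at B3LYP-D3(BJ)/def2-SVP, the barrier in electronic energy above the separated molecules in the gas phase comes to 2.2 kcal/mol at B3LYP-D3(BJ)/def2-SVP, 8.3 kcal/mol at B3LYP/6-31G(d), 5.8 kcal/mol at M06-2X/6-31G(d), 7.2 kcal/mol at ωB97X-D/6-311+G(d,p) and 6.9 kcal/mol at ωB97M-V/def2-TZVP. Set against the geometry's own level, going from B3LYP-D3(BJ)/def2-SVP to B3LYP/6-31G(d)//B3LYP-D3(BJ)/def2-SVP, in electronic energy in the gas phase, raises the barrier, counted from the separated molecules, by 6.1 kcal/mol. Likewise, going from B3LYP-D3(BJ)/def2-SVP to M06-2X/6-31G(d)//B3LYP-D3(BJ)/def2-SVP, in electronic energy in the gas phase, raises the barrier, counted from the separated molecules, by 3.6 kcal/mol, and going from B3LYP-D3(BJ)/def2-SVP to ωB97X-D/6-311+G(d,p)//B3LYP-D3(BJ)/def2-SVP, in electronic energy in the gas phase, raises the barrier, counted from the separated molecules, by 5.0 kcal/mol.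

The step leads to `CC(=O)[C@]12ON=C[C@H]1C(=O)C=CC2=O`. The path closes with a reaction energy of -37.4 kcal/mol at ωB97M-V/def2-TZVP//B3LYP-D3(BJ)/def2-SVP in the gas phase, in electronic energy, between the minima at the two ends of the path. The step also carries a reaction energy of -28.2 kcal/mol at B3LYP-D3(BJ)/def2-SVP in the gas phase, in electronic energy, between the minima at the two ends of the path. The separate molecules give a reaction energy of -44.1 kcal/mol at ωB97M-V/def2-TZVP//B3LYP-D3(BJ)/def2-SVP in the gas phase, in electronic energy, between the separate, relaxed molecules of the two sides. The blind forecast of -36.0 kcal/mol for the reaction energy in electronic energy between the separate, relaxed molecules of the two sides at ωB97M-V/def2-TZVP//B3LYP-D3(BJ)/def2-SVP in the gas phase came out 8.1 kcal/mol too high.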